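`C[C@:9]1(c2ccc(Cl)cc2)[CH2:8][CH:5]=[N:3]1`

The reactant is a ring of four atoms, one of them nitrogen. C9 bears a methyl group and a para-chlorophenyl group, and it is bonded to N3 and to the methylene carbon C8. C8 is bonded in turn to C5, which carries one hydrogen and a double bond to N3. The step as drawn is `C[C@:9]1(c2ccc(Cl)cc2)[CH2:8][CH:5]=[N:3]1>>C/[C:9](c1ccc(Cl)cc1)=[N:3]/[CH:5]=[CH2:8]`. Read from the drawing, C8-C9 breaks, C8-C5 rises to a double bond, N3-C9 rises to a double bond and C5-N3 drops to a single bond. The product is an open chain in which C9 keeps its methyl and para-chlorophenyl groups, and C8 is now a methylene end on C5. The step drawn here, read from left to right, is a four-electron ring opening of a 1-azetine.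

How high is the barrier of this step? From which starting point is it counted? How far does the number move when the geometries stay and the level of theory changes, and what does a continuum medium do to it? And where does the step end in energy?

Energies are given in electronic energy at ωB97M-V/def2-TZVP//B3LYP-D3(BJ)/def2-SVP in the gas phase and a barrier is counted from the reactant at its lowest located minimum, unless something else is named. The calculation assigns the ring opening a 37.6 kcal/mol barrier in electronic energy above the reactant at its lowest located minimum at ωB97M-V/def2-TZVP//B3LYP-D3(BJ)/def2-SVP in the gas phase. This step has one reactant molecule, with no partner to separate from. The path has a starting point of its own, and from there the computed value is a 37.6 kcal/mol barrier in electronic energy above the minimum at the reactant end of the path at ωB97M-V/def2-TZVP//B3LYP-D3(BJ)/def2-SVP in the gas phase.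

The next question concerns the level of theory. With the saddle point and the minima on both sides kept as optimised at B3LYP-D3(BJ)/def2-SVP, the barrier in electronic energy above the reactant at its lowest located minimum in the gas phase comes to 32.9 kcal/mol at B3LYP-D3(BJ)/def2-SVP, 37.1 kcal/mol at M06-2X/def2-TZVP, 38.5 kcal/mol at ωB97X-D/6-311+G(d,p) and 37.6 kcal/mol at ωB97M-V/def2-TZVP. Taken one at a time, from B3LYP-D3(BJ)/def2-SVP to M06-2X/def2-TZVP//B3LYP-D3(BJ)/def2-SVP the barrier, counted from the reactant at its lowest located minimum, rises by 4.2 kcal/mol; both barriers are in electronic energy in the gas phase. Likewise, from B3LYP-D3(BJ)/def2-SVP to ωB97X-D/6-311+G(d,p)//B3LYP-D3(BJ)/def2-SVP the barrier, counted from the reactant at its lowest located minimum, rises by 5.6 kcal/mol; both barriers are in electronic energy in the gas phase.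

The medium comes last, through four continuum treatments. Going from the gas phase to a conductor-like polarizable continuum model of acetonitrile at B3LYP-D3(BJ)/def2-SVP, in electronic energy, moves the barrier, counted from the reactant at its lowest located minimum, by 0.0 kcal/mol: the two values count as about the same. In the second treatment, going from the gas phase to the SMD (solvation model based on density) continuum model of acetonitrile at B3LYP-D3(BJ)/def2-SVP, in electronic energy, moves the barrier, counted from the reactant at its lowest located minimum, by 0.8 kcal/mol: the two values count as about the same. With the solvent changed, going from the gas phase to a conductor-like polarizable continuum model of toluene at B3LYP-D3(BJ)/def2-SVP, in electronic energy, moves the barrier, counted from the reactant at its lowest located minimum, by 0.0 kcal/mol: the two values count as about the same. In the fourth, going from the gas phase to the SMD (solvation model based on density) continuum model of toluene at B3LYP-D3(BJ)/def2-SVP, in electronic energy, moves the barrier, counted from the reactant at its lowest located minimum, by 0.8 kcal/mol: the two values count as about the same.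

There remains the end of the path. The path closes on a -7.8 kcal/mol reaction energy in electronic energy between the minima at the two ends of the path at B3LYP-D3(BJ)/def2-SVP in the gas phase. The step also shows a -2.7 kcal/mol reaction energy in electronic energy between the minima at the two ends of the path at ωB97M-V/def2-TZVP//B3LYP-D3(BJ)/def2-SVP in the gas phase.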